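The bonds to be made and broken go by their atom labels in the reaction as drawn: `CO/[CH:5]=[CH:4]\[CH:2]=[CH:3]/[CH:6]=[CH2:9]>>CO[C@H:5]1[CH2:9][CH:6]=[CH:3][CH:2]=[CH:4]1`. The step drawn here, read from left to right, is a 6 pi electrocyclic ring closure.

The reactant, `[CH2:9]=[CH:6]/[CH:3]=[CH:2]\[CH:4]=[CH:5]/OC`, is an open chain of six carbons with three double bonds, C9-C6, C3-C2 and C4-C5, joined by the single bonds C6-C3 and C2-C4. It is a triene with a methoxy group at one end. C5, at that end, bears the methoxy oxygen and one hydrogen. C9, at the other end, is a methylene end with two hydrogens. The four carbons between them, C6, C3, C2 and C4, each carry one hydrogen. As drawn, the central C3-C2 double bond is cis, with C4 and C6 on the same side of it. On the C4-C5 double bond, the methoxy oxygen and C2 also stand on the same side.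

One bond is new: C9-C5 forms and joins the two ends of the chain. No bond of the chain breaks, and the methoxy group keeps all its bonds. The double bonds shift along the chain: C9-C6 drops to a single bond, C3-C2 drops to a single bond, and C4-C5 drops to a single bond, while C6-C3 rises to a double bond and C2-C4 rises to a double bond.

The product, `CO[C@@H:5]1[CH:4]=[CH:2][CH:3]=[CH:6][CH2:9]1`, has a new six-membered carbon ring with two double bonds linked through C3-C2; in it C5 is a stereocentre bearing the methoxy group and one hydrogen, and C9 is a ring methylene.

Electronic energies in the gas phase, barriers from the reactant at its lowest located minimum; both levels on geometries from B3LYP-D3(BJ)/def2-SVP. +2.0 kcal/mol: by so much this step's barrier moves from B3LYP-D3(BJ)/def2-SVP, 31.7 kcal/mol, to ωB97M-V/def2-TZVP, 33.7 kcal/mol. Of its class 171 steps are computed alike: for them that move has a median of +1.8 kcal/mol, and eight of ten lie between +1.0 kcal/mol and +3.1 kcal/mol: this step lies inside that span. A next step of this class computed alike: its barrier at B3LYP-D3(BJ)/def2-SVP plus the class's median, give or take 1.3 kcal/mol, is what to expect at ωB97M-V/def2-TZVP: it held in eight of ten or more of these steps. Tried on this step: 33.5 kcal/mol expected, 33.7 kcal/mol found at ωB97M-V/def2-TZVP: off by 0.2 kcal/mol, inside the allowance.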